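A: Start with the drawing, `CC([N:1]=O)=[C:9]([NH2:6])[NH2:8]`. A carbon-carbon double bond carries a methyl group and a nitroso group at one end. The other end, C9, carries two amino groups, N6 and N8. The nitroso nitrogen is N1, and it has a double bond to oxygen.

B: And the product?

A: `CC([N:1]([O-])[NH2:6])=[C:9]=[NH2+:8]`. N6-N1 forms and C9-N6 breaks, so the amino group moves from carbon to the nitroso nitrogen. In the product N1 bears the amino group and an oxygen drawn with a negative charge. C9 keeps only N8, drawn with a positive charge, and C9-N8 rises to a double bond, while the bond from N1 to oxygen drops to a single bond.

B: Which atoms make up the ring at the transition state?

A: N6, C9, the methyl-bearing carbon and N1, a ring of four atoms.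

B: What would one say from the drawings alone?

A: A forecaster tried it blind. The forecaster reasoned that the lone pair of N6 would attack the nitroso nitrogen while C9 still kept N6. It expected the carbon-nitrogen bond to let go only afterwards, pushed out by the lone pair of N8. So the forecaster pictured a single transition state but a path that would run in two stages, making and then breaking.

B: And the position of the saddle point?

A: The forecaster argued that a product with separated charges should lie above the neutral reactant without a solvent around it. It therefore expected a late transition state. For the height, the forecaster thought that the four-membered arrangement, the charge separation and the lost conjugation would cost energy, and that the push from N8 and the pull from the nitroso group would keep the cost within bounds.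

B: Then let us walk the path. Conventions, please.

A: For the energies, energies are given in electronic energy at B3LYP-D3(BJ)/def2-SVP in the gas phase, unless something else is named, and a barrier is counted from the minimum at the reactant end of the path. For the bonds, bond orders are Wiberg bond orders in the IAO basis.

B: Where do N6 and N1 stand at the start of the stretch?

A: In the calculation, 2% into the stretch of the path in which the bonds change, the electronic energy at B3LYP-D3(BJ)/def2-SVP in the gas phase stands at 34.0 kcal/mol above the minimum at the reactant end of the path; N6-N1 is 2.34 Å long (bond order 0.08), C9-N6 is 1.38 Å long (1.16).

B: Now look at the same two contacts at the top of the profile.

A: There, 64% into that stretch the energy stands at 83.1 kcal/mol; N6-N1 is 1.55 Å long (bond order 0.79), C9-N6 is 1.75 Å long (0.61).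

B: That point is the saddle?

A: Yes. The climb comes out as an 83.1 kcal/mol barrier in electronic energy above the minimum at the reactant end of the path at B3LYP-D3(BJ)/def2-SVP in the gas phase. A single-point check on the same geometry yields an 82.9 kcal/mol barrier in electronic energy above the minimum at the reactant end of the path at ωB97M-V/def2-TZVP//B3LYP-D3(BJ)/def2-SVP in the gas phase.

B: How does the blind number compare?

A: On the height, the blind forecast of 38.0 kcal/mol for the barrier in electronic energy above the minimum at the reactant end of the path at B3LYP-D3(BJ)/def2-SVP in the gas phase lies 45.1 kcal/mol under the calculated value.

B: What about the place of the saddle on the path?

A: The blind forecast that the transition state would be late holds: judged by how far the bond changes have come, the transition state is late.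

B: The sequence of the two bonds?

A: Concerning that sequence: the forecast that N6-N1 would change before C9-N6 along the path has the numbers leaning in its favour: they put N6-N1 ahead at the saddle, though not by enough on every measure for a firm call.

B: That leaves the number of phases.

A: As to the profile's form, the forecast that the path would run in two stages does not hold: the path runs in one stage.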